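Notes for later. The forecaster could see the structures, the two bonds that change, the level, the medium and what was being asked; it could see no number from the calculation. The step as drawn is `[C@@H]1(CC[N:8](CCNC(=O)c2ccc(-c3cc[nH]n3)cc2)C1)c1ccccc1.[CH3:9][Br:6]>>O=C(NCC[N@+:8]1([CH3:9])CC[C@H](c2ccccc2)C1)c1ccc(-c2cc[nH]n2)cc1.[Br-:6]`

The drawing shows a halide displacement at carbon by a tertiary amine.

Reading the drawing first. The substrate holds a saturated five-membered ring with one nitrogen in it. That nitrogen is N8, bonded to three carbons in the reactant. C9 is the carbon of the bromomethane. In the product N8 is bonded to four carbons and bears a formal positive charge, and Br6 stands alone as bromide. N8-C9 forms and C9-Br6 breaks.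

Now the forecaster's reasoning. The forecaster reasoned that two neutral partners would give a separated charge pair. It reasoned that nothing would stabilise that growing separation, and that this would push the barrier up. Several features were expected to pull the other way. The forecaster argued that bromide would be a good leaving group with a weak bond to carbon. It judged N8 to be strongly nucleophilic and the methyl carbon to be the easiest kind of electrophile to reach. It also thought the large, polarisable substrate should help with the developing dipole. The forecaster concluded with a single figure for the barrier. For the geometry, C9-Br6 was expected to be clearly stretched at the saddle point. N8-C9 was expected to stay longer there than in the product, since a good nucleophile and a good leaving group should make the transition state somewhat less late.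

Then the calculation. A neural network potential named OrbMol v2 produced both energies and geometries. Counting starts at the partners' complex, in gas-phase electronic energy, save where noted.

How high is the climb? The computation yields a 27.5 kcal/mol barrier. The blind guess of 16.0 kcal/mol for the barrier ended up 11.5 kcal/mol too low. The barrier rests on one starting conformer.

Next, the state of the two bonds at the transition state. GFN2-xTB yielded the Wiberg bond orders and the charges. The saddle point has an N8-C9 bond order of 0.33 at the transition state and a C9-Br6 bond order of 0.61.

Now the lengths, bond by bond. The bond to bromine appears as C9-Br6 measuring 1.94 Å in the path's first minimum and C9-Br6 measuring 2.41 Å at the transition state. The forecast of 2.42 Å for C9-Br6 turned out 0.01 Å too long. The new bond appears as N8-C9 measuring 1.49 Å at the path's end and N8-C9 measuring 2.02 Å at the saddle. The forecast of 2.08 Å for N8-C9 was 0.06 Å too long. The potential stands in for ωB97M-V in def2-TZVPD.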